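The forecaster could see the two drawn structures, the bonds that change, the level of theory and the medium; it could see no energy, no length and no bond order from the calculation. The reactant is `CC1(O)C(N)CC1O`, a four-membered carbon ring. In the labelled form `C[C:3]1([OH:9])C(N)C[CH:1]1O`, C3 is a ring carbon that bears a methyl group and the hydroxyl oxygen O9, and O9 carries H9. C1 is the neighbouring ring carbon and bears a hydroxyl group of its own. The other ring neighbour of C3 carries the amino group, and a methylene group completes the ring. The product `C[C:3](=[O:9])C(N)C[CH2:1]O` is an open chain. To get there, O9-H9 breaks, C1-C3 breaks and C1-H9 forms. The oxygen O9 ends as the oxygen of a ketone on C3, and C1 ends as a methylene carbon that still holds its hydroxyl group. The reacting atoms O9, C3, C1 and H9 form a ring of four atoms at the transition state.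

From this the forecaster reasoned toward a barrier. It reasoned that a hydrogen shift across four centres would be geometrically awkward, because the hydrogen should have to bridge two atoms that sit close to each other while the carbon framework comes apart. The barrier was therefore expected to be very high for a gas-phase step. The forecaster argued that opening the small ring should give energy back and should already help at the transition state. It thought that the methyl and hydroxyl groups on C3 would suit that carbon to growing carbonyl character, and that the hydroxyl group on C1 would steady whatever character develops on C1 as it takes up the hydrogen. The amino group was expected to be a spectator. The forecaster concluded that these features should bring the barrier below that of an ordinary four-centre hydrogen shift. For the geometry, the forecaster pictured C1-C3 as considerably stretched and O9-H9 as partly broken, and it guessed that the hydrogen would sit roughly midway between oxygen and carbon. The transition state as a whole was expected to be central.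

The geometry comes next. The carbon-carbon bond of the ring starts with C1-C3 measuring 1.57 Å at the reactant end of the path, and the optimised saddle point has C1-C3 measuring 1.96 Å at the transition state. For this ring bond, the forecast of 2.15 Å for C1-C3 was 0.19 Å too long. The bond from oxygen to hydrogen begins with O9-H9 measuring 0.97 Å at the reactant end of the path and is found with O9-H9 measuring 1.30 Å at the transition state. The forecast of 1.25 Å for O9-H9 was 0.05 Å too short, which counts as a hit. The new bond to carbon shows C1-H9 measuring 1.50 Å, against C1-H9 measuring 1.10 Å at the product end of the path.

How far each bond has come is a question of bond orders, and here the charges are IAO charges and the bond orders are of Wiberg's kind, in the IAO basis, at B3LYP-D3(BJ)/def2-SVP. In these terms C1-C3 has covered 54% of the way to its product bond order at the transition state, and O9-H9 has covered 69% of the way to its product bond order. For the forming bond, C1-H9 has covered 24% of the way to its product bond order. The overall measure follows: on average the three forming and breaking bonds stand at 49% of their change in bond order. As to where the saddle point lies along the path, the blind forecast that the transition state would be central holds: the transition state is central. In addition, the path has a single stage.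

The height of the saddle point remains. By the convention used here, barriers are counted from the minimum at the reactant end of the path; unless something else is named they are given in electronic energy, in the gas phase, at M06-2X/def2-TZVP//B3LYP-D3(BJ)/def2-SVP. The ring opening comes with a reaction energy of -16.1 kcal/mol in electronic energy between the minima at the two ends of the path at M06-2X/def2-TZVP//B3LYP-D3(BJ)/def2-SVP in the gas phase. The climb to the four-atom ring comes out as a barrier of 74.9 kcal/mol in electronic energy above the minimum at the reactant end of the path at M06-2X/def2-TZVP//B3LYP-D3(BJ)/def2-SVP in the gas phase. On that height, the blind forecast of 58.0 kcal/mol for the barrier in electronic energy above the minimum at the reactant end of the path at M06-2X/def2-TZVP//B3LYP-D3(BJ)/def2-SVP in the gas phase was 16.9 kcal/mol too low.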